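The forecaster thought at once of a cycloaddition in which a four-carbon chain adds across a double bond. The forecaster reasoned that the two new bonds would form in one transition state.

What do the drawn structures show? The whole change is `Cl[C:1]([CH:8]=[CH2:5])=[CH2:9].CN(C)C(=O)[CH:4]=[CH2:6]>>CN(C)C(=O)[C@H:4]1[CH2:5][CH:8]=[C:1](Cl)[CH2:9][CH2:6]1`. As for names, partner A is `[CH2:5]=[CH:8][C:1](=[CH2:9])Cl`, which bears C1, C5, C8 and C9, and partner B is `[CH2:6]=[CH:4]C(=O)N(C)C`, which bears C4 and C6. C5-C4 forms and C9-C6 forms, so a ring of six atoms closes. The chlorine stands on C1, next to C9. The dimethylamide group stands on C4, and C6 is the unsubstituted end of that double bond.

Which of the two new bonds should be the more developed? The forecaster reasoned that the amide group would draw electron density away and would leave C6 the poorer carbon. It reasoned that the chlorine would push weakly through its lone pair and that this push would be felt at C9. The forecaster concluded that C9-C6 should be the shorter contact and that C5-C4 should be the longer one.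

How high should the climb be, and where should the saddle point lie? The forecaster judged that the amide would be a soft activator and that the chlorine would help only weakly, so it expected a barrier of middling height. The forecaster expected long forming bonds and a transition state on the early side.

What geometry does the calculation give? The transition state is exo, and the saddle point shows lengths of 2.49 Å for C5-C4 and 2.07 Å for C9-C6 at the transition state. In the product the ring has a C5-C4 distance of 1.55 Å at the product end of the path and a C9-C6 distance of 1.53 Å.

How far have the bonds changed there? A word on definitions: bond orders are Wiberg bond orders in the IAO basis and charges are IAO charges, at B3LYP-D3(BJ)/def2-SVP. By that measure C5-C4 stands at 26% of its change in bond order at the transition state, and C9-C6 stands at 45% of its change in bond order. The calculation also finds that on average the two forming bonds stand at 36% of their change in bond order. As for the course of the path, the path runs in one stage.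

How high is the barrier? On conventions, the level is M06-2X/def2-TZVP//B3LYP-D3(BJ)/def2-SVP in the gas phase and the energies are given in electronic energy with zero-point energy, unless something else is named; a barrier is counted from the separated molecules. The calculation gives a barrier of 16.2 kcal/mol in electronic energy with zero-point energy above the separated molecules at M06-2X/def2-TZVP//B3LYP-D3(BJ)/def2-SVP in the gas phase. The ring closure comes with a reaction energy of -41.8 kcal/mol in electronic energy with zero-point energy between the separate, relaxed molecules of the two sides at M06-2X/def2-TZVP//B3LYP-D3(BJ)/def2-SVP in the gas phase.

Now the guesses, one at a time. On the contact at the amide-bearing carbon, the blind forecast of 2.35 Å for C5-C4 at the transition state came out 0.14 Å too short, which counts as a hit. On the other contact, the forecast of 2.15 Å for C9-C6 came out 0.08 Å too long, which counts as a hit. On the place of the saddle point, the blind forecast that the transition state would be early holds: the saddle point is early. On the energy, the blind forecast of 18.5 kcal/mol for the barrier in electronic energy with zero-point energy above the separated molecules at M06-2X/def2-TZVP//B3LYP-D3(BJ)/def2-SVP in the gas phase came out 2.3 kcal/mol too high.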